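Start with the ring as drawn, `C[B:5](C)[C@H:4]1[CH:9]=[CH:8][CH:2]=[C:6]1F`. It has five carbons. C4 is its one saturated carbon, and it bears a hydrogen and a dimethylboryl group, with the boron labelled B5. C6 and C9 flank C4. C6 bears a fluorine and C9 bears a hydrogen. The ring double bonds are C9-C8 and C2-C6.

Which way can the boron go? It can move to either neighbour of C4, and these two moves are the fork. In each of them B5-C4 breaks. The shift away from the group is `C[B:5](C)[C@H:4]1[CH:9]=[CH:8][CH:2]=[C:6]1F>>C[B:5](C)[C@@H:9]1[CH:4]=[C:6](F)[CH:2]=[CH:8]1`. Here B5-C9 forms, C4-C6 rises to a double bond and C8-C2 rises to a double bond, while C9-C8 drops to a single bond and C2-C6 drops to a single bond. The shift onto the substituted carbon is `C[B:5](C)[C@@H:4]1[CH:9]=[CH:8][CH:2]=[C:6]1F>>C[B:5](C)[C@:6]1(F)[CH:4]=[CH:9][CH:8]=[CH:2]1`. Here B5-C6 forms, C4-C9 rises to a double bond and C2-C8 rises to a double bond, while C6-C2 drops to a single bond and C8-C9 drops to a single bond. The drawn product of this second shift has fluorine and boron on the same carbon, C6. The reactants drawn for the two shifts are mirror images, and either enantiomer can take either path.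

What should a fluorine on the receiving carbon do to an arriving boron? The forecaster pictured boron bridging C4 and the receiving carbon. The forecaster reasoned that boron would accept density from the ring into its empty orbital. The forecaster argued that fluorine would draw sigma density from C6 and make that carbon a poorer donor toward boron. The forecaster thought that donation from the fluorine lone pairs would be weak compensation. The forecaster reasoned that fluorine and boron would compete on one carbon toward the product end of that path. A shift toward C9 should avoid all of this. The forecaster expected that the shift away from the group would have the lower barrier. The forecaster judged that the gap between the two paths would be moderate.

The level is ωB97M-V/def2-TZVP//B3LYP-D3(BJ)/def2-SVP in the gas phase and the energies are given in electronic energy, unless something else is named; a barrier is counted from the reactant at its lowest located minimum. The blind forecast that the shift away from the group path would have the lower barrier holds: the barrier in electronic energy above the reactant at its lowest located minimum at ωB97M-V/def2-TZVP//B3LYP-D3(BJ)/def2-SVP in the gas phase on the shift away from the group path, 3.1 kcal/mol, is lower than that on the shift onto the substituted carbon path, 11.4 kcal/mol.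

Next, the size of the separation. The blind forecast of 3.0 kcal/mol for the gap by which the shift away from the group path would lie below the other, both barriers taken in electronic energy above the reactant at its lowest located minimum at ωB97M-V/def2-TZVP//B3LYP-D3(BJ)/def2-SVP in the gas phase, came out 5.3 kcal/mol too small.

The shift away from the group path is favoured over the shift onto the substituted carbon path, of the paths computed, and the barrier in electronic energy above the reactant at its lowest located minimum at ωB97M-V/def2-TZVP//B3LYP-D3(BJ)/def2-SVP in the gas phase of the shift away from the group path lies 8.3 kcal/mol below that of the shift onto the substituted carbon path.

What do the two saddle points look like? Bond orders are Wiberg bond orders in the IAO basis and charges are IAO charges, at B3LYP-D3(BJ)/def2-SVP. The transition state is central in both paths. For the new bonds, B5-C9 has covered 55% of the way to its product bond order at the transition state of the shift away from the group path, and B5-C6 has covered 62% of the way to its product bond order at the transition state of the shift onto the substituted carbon path. The bond that both paths break allows a direct comparison: the share of its change in bond order that B5-C4 has made at the transition state of the shift onto the substituted carbon path, 51%, is larger than that at the transition state of the shift away from the group path, 43%.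

Where does the charge sit at these saddle points? On boron, the charge on B5 at the transition state of the shift onto the substituted carbon path, 0.29 e, and that at the transition state of the shift away from the group path, 0.27 e, are about the same. For the carbon that boron departs, the charge on C4 at the transition state of the shift onto the substituted carbon path, -0.21 e, is more positive than that at the transition state of the shift away from the group path, -0.24 e. The receiving carbons differ in their substituent, with fluorine on C6 and hydrogen on C9. The calculation has a charge of 0.23 e on C6 at the transition state of the shift onto the substituted carbon path and a charge of -0.20 e on C9 at the transition state of the shift away from the group path.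

What about the two products? The reaction energy in electronic energy between the separate, relaxed molecules of the two sides at ωB97M-V/def2-TZVP//B3LYP-D3(BJ)/def2-SVP in the gas phase on the shift onto the substituted carbon path, 6.0 kcal/mol, is higher than that on the shift away from the group path, -0.1 kcal/mol.

And how far does the pair of barriers hang on the level? The barrier in electronic energy above the reactant at its lowest located minimum at B3LYP-D3(BJ)/def2-SVP in the gas phase on the shift away from the group path, 3.5 kcal/mol, is lower than that on the shift onto the substituted carbon path, 11.6 kcal/mol.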